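In the step `CC(C)[CH-:4][N+:1](C)(C)[CH2:7][CH3:3]>>[CH2:3]=[CH2:7].CC(C)[CH2:4][N:1](C)C`, the carbanion carbon C4 bears an isopropyl group and one hydrogen and is bonded to the cationic nitrogen N1, which also bears two methyl groups and an ethyl group. The step drawn here, read from left to right, is an alpha',beta elimination of a free ammonium ylide over five centres, the ylide carbon taking the beta hydrogen, giving an alkene and a tertiary amine. The reactant `[CH3:3][CH2:7][N+:1](C)(C)[CH-:4]C(C)C` carries its two opposite formal charges on the neighbouring atoms C4 and N1 and is neutral overall. Within the ethyl group, C7 is the methylene carbon bonded to N1, and C3 is the methyl carbon that bears H3. Two bonds break, H3-C3 and C7-N1, and one forms, H3-C4, while C3-C7 rises to a double bond. The products are ethene `C=C` and the amine `CC(C)[CH2:4][N:1](C)C`, in which C4 now bears two hydrogens and N1 bears no formal charge. B3LYP-D3(BJ)/def2-SVP for energies, geometries and harmonic frequencies alike, an ideal gas at 298.15 K and 1 atm; in this class one molecule passes through the saddle point, and barriers count from the reactant at its lowest located minimum. Zero-point energy, thermal enthalpy and entropy all change on the way up; the first two changes, and minus the temperature times the third, make the electronic barrier a free energy of activation. This step's barrier: 8.6 kcal/mol in electronic energy, 6.8 kcal/mol in free energy; the correction is -1.8 kcal/mol. Over 35 counted steps of the class: a median correction of -2.9 kcal/mol, -4.2 kcal/mol to -1.5 kcal/mol for four in five; this step's correction lies inside that range. Taking 2.9 kcal/mol off the electronic barrier of each of these steps gave the one in free energy to within 1.4 kcal/mol in at least four cases in five: the margin to keep. The rule's answer for this step is 5.7 kcal/mol, the calculated barrier 6.8 kcal/mol; they part by 1.1 kcal/mol: inside the margin.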